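Note to self, the bonds to make in `c1ccc([C:6]#[N+:3][CH2-:9])cc1.C[CH:7]=[O:5]>>C[C@@H:7]1[C:6](c2ccccc2)=[N:3][CH2:9][O:5]1`: C6-C7 and C9-O5, both new on the product side. As drawn, from left to right, this step is a 1,3-dipolar cycloaddition of a nitrile ylide to a carbonyl group. On the left stands the nitrile ylide `[CH2-:9][N+:3]#[C:6]c1ccccc1`: C6 carries the phenyl ring and is triple-bonded to N3, which has the formal plus charge, and N3 is joined to C9, a methylene end with the formal minus charge. Its partner is acetaldehyde `C[CH:7]=[O:5]`, where C7 carries a methyl group and one hydrogen and is double-bonded to O5. On the right stands one neutral molecule, `C[C@H:7]1[O:5][CH2:9][N:3]=[C:6]1c1ccccc1`, with a five-membered ring that runs C6, C7, O5, C9, N3 and back to C6. No atom leaves its partner outright, and no bond is drawn as lost. C7-O5 drops to a single bond. The link between C6 and N3 is drawn as a double bond in the ring. C7 now has four different neighbours (methyl group, hydrogen, O5 and C6), which makes it a stereocentre, drawn as one configuration. C9 has two hydrogens and sits between N3 and O5.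

A reaction energy is the difference between the separate, relaxed molecules of the two sides; the energies are electronic, in the gas phase; the geometries come from B3LYP-D3(BJ)/def2-SVP and stay the same at both levels. At M06-2X/def2-TZVP this step's reaction energy is -61.0 kcal/mol; at ωB97M-V/def2-TZVP it is -62.2 kcal/mol; that is a shift of -1.2 kcal/mol. In this class, with 51 steps counted, shifts run from -1.8 kcal/mol to -1.0 kcal/mol in eight cases of ten, with a median of -1.4 kcal/mol; among those counted, this step lies inside that span. For a further step of this class, the reaction energy at ωB97M-V/def2-TZVP is estimated as the one at M06-2X/def2-TZVP less 1.4 kcal/mol, with a margin of 0.4 kcal/mol, that span's farthest reach from its median; the margin is on the shift between the two levels alone, not on how accurate either level is. Applied to this step, the rule turns -61.0 kcal/mol into -62.4 kcal/mol (less 1.4 kcal/mol); the calculation at ωB97M-V/def2-TZVP has -62.2 kcal/mol; the difference, 0.2 kcal/mol, is inside the margin.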